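I begin with the drawing. One reaction is `C1C[N+:9]([O-:5])=[CH:2]C1.C[C:7](C(F)(F)F)=[CH2:3]>>C[C@@:7]1(C(F)(F)F)[O:5][N:9]2CCC[C@H:2]2[CH2:3]1`. The other is `C1C[N+:9]([O-:5])=[CH:2]C1.CO[C:7](C)=[CH2:3]>>CO[C@@:7]1(C)[O:5][N:9]2CCC[C@@H:2]2[CH2:3]1`. Both use the same five-membered cyclic nitrone, `C1C[N+:9]([O-:5])=[CH:2]C1`, with the dipole running from O5 through N9 to C2. Its partner is an alkene with a methylene end, C3, and a substituted end, C7. In `C[C:7](C(F)(F)F)=[CH2:3]`, C7 bears a methyl and a trifluoromethyl group. In `CO[C:7](C)=[CH2:3]`, C7 bears a methyl and a methoxy group. Two bonds form: C2-C3 and O5-C7. The new ring holds O5, N9, C2, C3 and C7, five atoms. I follow the endo path in both. Endo and exo go by the alkene's methyl group here, and not by its trifluoromethyl or ether group. The one change sits on C7, an atom that gains a bond. C3 stands next to it.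

The forecaster reasoned that the methoxy group would push electron density onto C3. It reasoned that the methoxy group would stabilize positive character at C7. It expected O5 to find an electron-poor partner there. The forecaster expected the trifluoromethyl group to withdraw density by induction alone. It thought that group would destabilize positive character at C7. The forecaster concluded that the methoxy member would have the lower barrier, and it guessed a definite margin.

Now the energies: energies are given in electronic energy at ωB97M-V/def2-TZVP//B3LYP-D3(BJ)/def2-SVP in the gas phase and a barrier is counted from the separated molecules, unless something else is named. The blind forecast that the methoxy member would have the lower barrier does not hold: the barrier in electronic energy above the separated molecules at ωB97M-V/def2-TZVP//B3LYP-D3(BJ)/def2-SVP in the gas phase for the methoxy member, 14.3 kcal/mol, is higher than that for the trifluoromethyl member, 11.3 kcal/mol. On the margin, the blind forecast of 2.5 kcal/mol for the gap by which the methoxy member would lie below the other, both barriers taken in electronic energy above the separated molecules at ωB97M-V/def2-TZVP//B3LYP-D3(BJ)/def2-SVP in the gas phase, came out 5.5 kcal/mol too large. Put as one difference, the barrier in electronic energy above the separated molecules at ωB97M-V/def2-TZVP//B3LYP-D3(BJ)/def2-SVP in the gas phase of the trifluoromethyl member lies 3.0 kcal/mol below that of the methoxy member. A second pair of barrier values stands beside these: the barrier in electronic energy above the separated molecules at B3LYP-D3(BJ)/def2-SVP in the gas phase for the methoxy member, 9.2 kcal/mol, is higher than that for the trifluoromethyl member, 5.6 kcal/mol.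

Now each transition state, one bond at a time. I start at the changed atom. The bond there is O5-C7. To follow its progress I need a convention: bond orders are Wiberg bond orders in the IAO basis and charges are IAO charges, at B3LYP-D3(BJ)/def2-SVP. The share of its change in bond order that O5-C7 has made at the transition state of the methoxy member, 28%, is smaller than that at the transition state of the trifluoromethyl member, 34%. Then C2-C3, on the methylene end. The two members are about the same in the share of its change in bond order that C2-C3 has made and the charge on C2, all at the transition state. I place both paths along the reaction: the transition state is early in both members. Where does each step end? The reaction energy in electronic energy between the separate, relaxed molecules of the two sides at ωB97M-V/def2-TZVP//B3LYP-D3(BJ)/def2-SVP in the gas phase for the methoxy member, -36.1 kcal/mol, and that for the trifluoromethyl member, -35.1 kcal/mol, are about the same.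

Now the charges, atom by atom. I take C7, the atom bearing the change: the charge on C7 at the transition state of the trifluoromethyl member, 0.02 e, is more negative than that at the transition state of the methoxy member, 0.27 e. Then C3, its neighbour: the charge on C3 at the transition state of the trifluoromethyl member, -0.32 e, is more positive than that at the transition state of the methoxy member, -0.37 e. Then O5, the atom that reaches C7: the charge on O5 at the transition state of the trifluoromethyl member, -0.42 e, is more positive than that at the transition state of the methoxy member, -0.50 e. Does the charge on O5 go along with the barrier here?

In this pair the lower barrier in electronic energy above the separated molecules at ωB97M-V/def2-TZVP//B3LYP-D3(BJ)/def2-SVP in the gas phase goes with the less negative charge on O5 at the transition state.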